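`Clc1cccc(/[C:3](=[CH:2]/[CH:6]=[CH2:9])[CH:7]=[CH2:1])c1`

One new bond has to be made: C9-C1 forms between the two methylene ends of the triene. No bond of the drawn skeleton is lost outright. C9-C6 drops to a single bond, C2-C3 drops to a single bond, and C7-C1 drops to a single bond. C6-C2 rises to a double bond and C3-C7 rises to a double bond. The reactant is `Clc1cccc(/[C:3](=[CH:2]/[CH:6]=[CH2:9])[CH:7]=[CH2:1])c1`, with the chlorophenyl ring attached at C3, and the product is `Clc1cccc([C:3]2=[CH:7][CH2:1][CH2:9][CH:6]=[CH:2]2)c1`.

What does the product look like as drawn? C9 and C1 are both joined to two carbons of the chain, so a six-membered ring closes. It holds two double bonds next to each other and two neighbouring methylene groups. The chlorophenyl group remains on C3 and takes no part in the list of changing bonds.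

How high is the saddle point of this ring closure, and how does the product lie against the open triene? An energy needs its convention. For everything below, the level is B3LYP-D3(BJ)/def2-SVP in the gas phase and the energies are given in electronic energy, unless something else is named; a barrier is counted from the reactant at its lowest located minimum. The saddle point and the minima on both sides were optimised there, and every other level is a single point on those structures.

For the geometry's own level the calculation finds a barrier in electronic energy above the reactant at its lowest located minimum at B3LYP-D3(BJ)/def2-SVP in the gas phase that comes to 26.7 kcal/mol. The ring closure comes with a -18.6 kcal/mol reaction energy in electronic energy between the separate, relaxed molecules of the two sides at B3LYP-D3(BJ)/def2-SVP in the gas phase.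

What happens when only the basis set is exchanged? The answer is that set against B3LYP-D3(BJ)/def2-SVP, B3LYP-D3(BJ)/6-31G(d)//B3LYP-D3(BJ)/def2-SVP moves the barrier, counted from the reactant at its lowest located minimum, by 0.0 kcal/mol, which counts as about the same, both in electronic energy in the gas phase. The product side then shows a -18.5 kcal/mol reaction energy in electronic energy between the separate, relaxed molecules of the two sides at B3LYP-D3(BJ)/6-31G(d)//B3LYP-D3(BJ)/def2-SVP in the gas phase.

What does the next level by name give? Here, set against B3LYP-D3(BJ)/def2-SVP, PBE0-D3(BJ)/def2-TZVP//B3LYP-D3(BJ)/def2-SVP moves the barrier, counted from the reactant at its lowest located minimum, by 0.8 kcal/mol, which counts as about the same, both in electronic energy in the gas phase. Its value for the closure itself is a -21.6 kcal/mol reaction energy in electronic energy between the separate, relaxed molecules of the two sides at PBE0-D3(BJ)/def2-TZVP//B3LYP-D3(BJ)/def2-SVP in the gas phase.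

Two levels of the remaining family are left. For the one that keeps the basis set of the geometry, set against B3LYP-D3(BJ)/def2-SVP, ωB97X-D/def2-SVP//B3LYP-D3(BJ)/def2-SVP raises the barrier, counted from the reactant at its lowest located minimum, by 1.6 kcal/mol, both in electronic energy in the gas phase. Computed for the two sides of the step is a -23.9 kcal/mol reaction energy in electronic energy between the separate, relaxed molecules of the two sides at ωB97X-D/def2-SVP//B3LYP-D3(BJ)/def2-SVP in the gas phase.

For the other member of that family, set against B3LYP-D3(BJ)/def2-SVP, ωB97M-V/def2-TZVP//B3LYP-D3(BJ)/def2-SVP raises the barrier, counted from the reactant at its lowest located minimum, by 2.6 kcal/mol, both in electronic energy in the gas phase. The open triene and the ring are separated by a -20.9 kcal/mol reaction energy in electronic energy between the separate, relaxed molecules of the two sides at ωB97M-V/def2-TZVP//B3LYP-D3(BJ)/def2-SVP in the gas phase.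

How do all five barriers of this one saddle point stand side by side? In one line: keeping the structures of the saddle point and of the minima on both sides as B3LYP-D3(BJ)/def2-SVP gave them, the barrier in electronic energy above the reactant at its lowest located minimum in the gas phase is 26.7 kcal/mol at B3LYP-D3(BJ)/def2-SVP, 26.7 kcal/mol at B3LYP-D3(BJ)/6-31G(d), 25.9 kcal/mol at PBE0-D3(BJ)/def2-TZVP, 29.2 kcal/mol at ωB97M-V/def2-TZVP and 28.3 kcal/mol at ωB97X-D/def2-SVP.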